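The bonds to be made and broken can be read from `COc1cccc([CH2:7][C:3](=[O:1])[N-:5][Cl:6])c1>>COc1cccc([CH2:7][N:5]=[C:3]=[O:1])c1.[Cl-:6]`: C7-N5 forms, C7-C3 breaks and N5-Cl6 breaks. The step drawn here, read from left to right, is a Hofmann rearrangement of an N-haloamide anion to an isocyanate and a halide ion. C7 is a methylene carbon. It carries the benzene ring, with a methoxy group meta to it, and it starts out bonded to the carbonyl carbon C3. N5, also bonded to C3, bears the formal negative charge and the chlorine Cl6. C7 has to travel from C3 to N5, and Cl6 is lost as chloride. C3 keeps N5 and O1, and C3-N5 rises to a double bond.

Several things are open. Is there an intermediate between the two ends of the path, or does one saddle point connect them? Does N5-Cl6 give way before C7 reaches N5? Where does the negative charge on N5 go?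

The path has a single stage, and the transition state is central. The path starts with a C7-C3 distance of 1.55 Å at the reactant end of the path and an N5-Cl6 distance of 1.82 Å, and it ends with a C7-N5 distance of 1.45 Å at the product end of the path. The saddle point has 2.13 Å for C7-N5 and 1.75 Å for C7-C3 and 2.43 Å for N5-Cl6 at the transition state. To say how far each bond has come, by bond order is meant the Wiberg bond order in the IAO basis, by charge the IAO charge, at B3LYP-D3(BJ)/ma-def2-SVP (with p functions on hydrogen). N5-Cl6 stands at 65% of its change in bond order at the transition state, C7-C3 stands at 39% of its change in bond order, and C7-N5 stands at 23% of its change in bond order. As for the sequence, along the path N5-Cl6 changes before C7-N5. On average the three forming and breaking bonds stand at 43% of their change in bond order at the transition state, with a synchronicity of 0.74 at the transition state. Around C3 the same structure has C3-N5 with a bond order of 1.74 at the transition state and C3-O1 with a bond order of 1.60.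

The negative charge can be followed on two atoms. The path opens with a charge of -0.54 e on N5 at the reactant end of the path and a charge of -0.15 e on Cl6. At the saddle point the calculation has a charge of -0.34 e on N5 at the transition state and a charge of -0.72 e on Cl6.

What remains is the height of this saddle point and the place where the step ends. Energies are given in electronic energy at ωB97M-V/def2-TZVP//B3LYP-D3(BJ)/ma-def2-SVP (with p functions on hydrogen) in a conductor-like polarizable continuum model of water, unless something else is named, and a barrier is counted from the reactant at its lowest located minimum; the geometries were optimised in that medium too. The climb comes out as a 21.6 kcal/mol barrier in electronic energy above the reactant at its lowest located minimum at ωB97M-V/def2-TZVP//B3LYP-D3(BJ)/ma-def2-SVP (with p functions on hydrogen) in a conductor-like polarizable continuum model of water. The step ends with a -33.0 kcal/mol reaction energy in electronic energy between the separate, relaxed molecules of the two sides at ωB97M-V/def2-TZVP//B3LYP-D3(BJ)/ma-def2-SVP (with p functions on hydrogen) in a conductor-like polarizable continuum model of water.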